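The diene in this case, `CC[C:2]1=[CH:1][CH:5]=[CH:6]C1`, is a five-membered ring with an ethyl group on the terminus C2. Its other terminus, C6, carries only hydrogen, and a ring methylene links the two termini. The partner, `FC(F)[CH:3]=[O:8]`, has a difluoromethyl group on the aldehyde carbon C3, which is doubly bonded to O8. The two diene ends are therefore different, and so are the two ends of the carbon-oxygen double bond, which opens a fork in orientation.

On the ortho paths, drawn as `CC[C:2]1=[CH:1][CH:5]=[CH:6]C1.FC(F)[CH:3]=[O:8]>>CC[C@@:2]12C[C@@H:6]([CH:5]=[CH:1]1)[O:8][C@@H:3]2C(F)F`, C2-C3 and C6-O8 form. On the meta paths, drawn as `CC[C:2]1=[CH:1][CH:5]=[CH:6]C1.FC(F)[CH:3]=[O:8]>>CC[C@@:2]12C[C@@H:6]([CH:5]=[CH:1]1)[C@@H:3](C(F)F)[O:8]2`, C6-C3 and C2-O8 form. Two bonds form on each path. On all of them C1-C2, C5-C6 and C3-O8 drop to single bonds, and C1-C5 rises to a double bond. Each orientation comes in an endo and an exo form, and the four products are `CC[C@]12C=C[C@H](C1)O[C@@H]2C(F)F` for exo ortho, `CC[C@]12C=C[C@H](C1)[C@@H](C(F)F)O2` for endo meta, `CC[C@@]12C=C[C@@H](C1)O[C@@H]2C(F)F` for endo ortho and `CC[C@]12C=C[C@H](C1)[C@H](C(F)F)O2` for exo meta.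

From the structures one would expect the polarized aldehyde to add unevenly, with the bond to C3 running ahead of the bond to O8. Positive charge should then build on the diene terminus left behind. The forecaster thought that the ethyl group on C2 would stabilize such charge, and it thought that the same group would raise the orbital coefficient at C6. The forecaster judged that the ortho paths would be electronically mismatched. The forecaster expected that both meta paths would lie below both ortho paths. The forecaster argued that the difluoromethyl group would have no pi system to offer in the endo arrangement. Its fluorines would also sit close to the diene carbons. The forecaster judged that exo would lie a little below endo within each orientation.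

The level is ωB97M-V/def2-TZVP//B3LYP-D3(BJ)/def2-SVP in the gas phase, the energies are given in electronic energy and a barrier is counted from the separated molecules, unless something else is named. Concerning the ordering of the four paths, the blind forecast that the barriers would rise in the order the exo meta path, the endo meta path, the exo ortho path and the endo ortho path does not hold: in rising order of the barrier in electronic energy above the separated molecules at ωB97M-V/def2-TZVP//B3LYP-D3(BJ)/def2-SVP in the gas phase: the endo meta path, 9.6 kcal/mol; the exo meta path, 11.6 kcal/mol; the endo ortho path, 12.9 kcal/mol; the exo ortho path, 16.1 kcal/mol.

Each of these barriers belongs to a saddle point at which the reacting atoms form a ring of six atoms. Bond orders are Wiberg bond orders in the IAO basis, at B3LYP-D3(BJ)/def2-SVP. The optimised structures supply the distances, taken path by path. One finds lengths of 2.02 Å for C2-C3 and 2.08 Å for C6-O8 at the transition state of the exo ortho path, and on average the two forming bonds stand at 44% of their change in bond order. The next structure has lengths of 1.95 Å for C6-C3 and 2.18 Å for C2-O8 at the transition state of the endo meta path, and on average the two forming bonds stand at 41% of their change in bond order. The third has lengths of 1.99 Å for C2-C3 and 2.07 Å for C6-O8 at the transition state of the endo ortho path, and on average the two forming bonds stand at 43% of their change in bond order. The fourth has lengths of 1.96 Å for C6-C3 and 2.18 Å for C2-O8 at the transition state of the exo meta path, and on average the two forming bonds stand at 40% of their change in bond order. As for the place of these saddle points along the path, the transition state is central in all four paths.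

Now the two meta paths, side by side: the barrier in electronic energy above the separated molecules at ωB97M-V/def2-TZVP//B3LYP-D3(BJ)/def2-SVP in the gas phase of the endo meta path lies 2.0 kcal/mol below that of the exo meta path. The endo meta path is favoured over the exo meta path, of the paths computed. The comparison across the fork runs through the same reference path. Here the barrier in electronic energy above the separated molecules at ωB97M-V/def2-TZVP//B3LYP-D3(BJ)/def2-SVP in the gas phase of the endo meta path lies 3.3 kcal/mol below that of the endo ortho path. Likewise, the barrier in electronic energy above the separated molecules at ωB97M-V/def2-TZVP//B3LYP-D3(BJ)/def2-SVP in the gas phase of the endo meta path lies 6.5 kcal/mol below that of the exo ortho path.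

How evenly do the two new bonds develop at these saddle points? In rising order of the synchronicity at the transition state: the endo meta path, 0.72, and the exo meta path, 0.72, about the same; the endo ortho path, 0.83, and the exo ortho path, 0.83, about the same. Within the meta pair, at the transition state of the exo meta path, C2-O8 is less advanced than C6-C3, and at the transition state of the endo meta path, C2-O8 is less advanced than C6-C3.

A second set of barriers comes from the method that supplied the geometries. For the meta pair the calculation has a 5.6 kcal/mol barrier in electronic energy above the separated molecules at B3LYP-D3(BJ)/def2-SVP in the gas phase on the endo meta path and a 7.4 kcal/mol barrier in electronic energy above the separated molecules at B3LYP-D3(BJ)/def2-SVP in the gas phase on the exo meta path. For the ortho pair it has an 8.5 kcal/mol barrier in electronic energy above the separated molecules at B3LYP-D3(BJ)/def2-SVP in the gas phase on the endo ortho path and a 10.1 kcal/mol barrier in electronic energy above the separated molecules at B3LYP-D3(BJ)/def2-SVP in the gas phase on the exo ortho path.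

Now the reaction energies. In rising order of the reaction energy in electronic energy between the separate, relaxed molecules of the two sides at ωB97M-V/def2-TZVP//B3LYP-D3(BJ)/def2-SVP in the gas phase: the endo meta path, -21.3 kcal/mol, and the exo meta path, -21.0 kcal/mol, about the same; the endo ortho path, -18.6 kcal/mol, and the exo ortho path, -18.1 kcal/mol, about the same. Does the reaction energy go along with the barrier here? Among the four paths, in every pair that differs in both, the lower barrier in electronic energy above the separated molecules at ωB97M-V/def2-TZVP//B3LYP-D3(BJ)/def2-SVP in the gas phase goes with the lower reaction energy between the separate, relaxed molecules of the two sides; in two further pairs the barrier differs though the reaction energy does not.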